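Seeing `COC(=O)C[C:9](C)=[CH2:2].C[C:1](=[O:6])[O:3][OH:10]>>COC(=O)C[C@@:9]1(C)[CH2:2][O:10]1.C[C:1]([OH:6])=[O:3]`, the forecaster reasoned that the main cost would be stretching the weak oxygen-oxygen bond. It expected the developing carbon-oxygen bonds and the hydrogen transfer to pay part of that cost back.

As drawn, from left to right, this step is an epoxidation of an alkene by a peracid (the Prilezhaev reaction). Partner A is `[CH2:2]=[C:9](C)CC(=O)OC`, which bears C2 and C9, and partner B is `C[C:1](=[O:6])[O:3][OH:10]`, which bears C1, O3, H10, O6 and O10. Read off the drawing, C2 is an unsubstituted methylene end of the double bond, and C9 carries a methyl group and the methylene that leads to the ester group. O10 is the end oxygen of the peroxide, bonded to O3 and to H10, and C1 carries the carbonyl oxygen O6. Three bonds form: C2-O10, C9-O10 and H10-O6. Two bonds break: O10-O3 and O10-H10. One product is `COC(=O)C[C@@]1(C)CO1`, which has a three-membered ring, and the other is `CC(=O)O`.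

The forecaster judged the alkene reasonably electron rich because C9 carried two alkyl groups. It reasoned that the ester group stood one carbon away and would raise the barrier only slightly. It expected partner B to be moderately activated. The forecaster assumed that bringing two molecules together would cost translational and rotational entropy. From these points the forecaster inferred a figure for the free-energy barrier.

The forecaster pictured an electrophilic oxygen coming in unevenly. It expected the bond to C2 to be slightly tighter because C2 was the less substituted carbon. It thought C9 should lag a little because it could stabilise positive charge better. The forecaster reasoned that the top of the climb would come once O10-O3 had stretched only modestly and that the new carbon-oxygen bonds would still be long. That should make the transition state early, and the forecaster guessed a length for each of C2-O10 and O10-O3.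

Now to the calculation. The setting, unless another is named: free energy (low modes after Grimme, 1 M), PBE0-D3(BJ)/def2-TZVP//B3LYP-D3(BJ)/def2-SVP, the gas phase, with a barrier measured from the separated molecules. The opening question is what it costs to distort each partner. The 1.8 kcal/mol of electronic energy to distort partner A, the 28.2 kcal/mol of electronic energy to distort partner B and the electronic interaction energy of -22.2 kcal/mol between them add up to the barrier of 7.8 kcal/mol in electronic energy above the separated molecules at B3LYP-D3(BJ)/def2-SVP in the gas phase.

Next comes the free-energy barrier. Keeping the structures of the saddle point and of the minima on both sides as B3LYP-D3(BJ)/def2-SVP gave them, the barrier in free energy (low modes after Grimme, 1 M) above the separated molecules in the gas phase is 19.4 kcal/mol at B3LYP-D3(BJ)/def2-SVP, 18.6 kcal/mol at B3LYP-D3(BJ)/6-31G(d), 33.6 kcal/mol at M06-2X/6-31G(d), 36.9 kcal/mol at M06-2X/def2-TZVP and 26.9 kcal/mol at PBE0-D3(BJ)/def2-TZVP. The blind forecast of 22.0 kcal/mol for the barrier in free energy (low modes after Grimme, 1 M) above the separated molecules at PBE0-D3(BJ)/def2-TZVP//B3LYP-D3(BJ)/def2-SVP in the gas phase lies 4.9 kcal/mol under the calculated value. Over the whole step, the calculation has a -50.6 kcal/mol reaction energy at PBE0-D3(BJ)/def2-TZVP//B3LYP-D3(BJ)/def2-SVP in the gas phase, in free energy (low modes after Grimme, 1 M), between the separate, relaxed molecules of the two sides.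

Then the traffic of electrons between the partners. Charges are IAO charges and bond orders are Wiberg bond orders in the IAO basis, at B3LYP-D3(BJ)/def2-SVP. Partner A has given up 0.35 e of charge at the transition state, and partner B has taken up 0.35 e of charge at the transition state. On the orbitals, the gap from the HOMO of partner A to the LUMO of partner B at B3LYP-D3(BJ)/def2-SVP, 6.4 eV, is smaller than the gap from the HOMO of partner B to the LUMO of partner A at B3LYP-D3(BJ)/def2-SVP, 7.6 eV.

The shape of the climb is the next matter. The path runs in one stage, and the saddle point has a single imaginary frequency of 418i cm-1. On the peroxide side, the calculation has O10-O3 measuring 1.43 Å at the reactant end of the path and O10-O3 measuring 1.85 Å at the transition state. The forecast of 1.87 Å for O10-O3 is 0.02 Å longer than the calculated value and counts as a hit. On the alkene side, the optimised structure has C2-O10 measuring 2.02 Å. The forecast of 2.02 Å for C2-O10 is exactly the calculated value and counts as a hit. C9-O10 at the transition state, 2.18 Å, is longer than C2-O10, 2.02 Å. For the hydrogen, the structure shows O10-H10 measuring 1.01 Å at the transition state and H10-O6 measuring 1.61 Å. Along the path H10-O6 and O10-H10 change together.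

How far has each bond come at the top? O10-O3 has made 48% of its change in bond order at the transition state, and C2-O10 has made 37% of its change in bond order. C9-O10 has made 25% of its change in bond order, and H10-O6 has made 13% of its change in bond order. O10-H10 has made 10% of its change in bond order. The several forming and breaking bonds have made 27% of their change in bond order on average. The blind forecast that the transition state would be early holds: this is an early transition state. For steps of this kind the more reliable ωB97M-V/def2-TZVP puts the barrier about 4 kcal/mol lower than M06-2X/def2-TZVP does.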